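The forecaster saw two drawn structures, the list of bonds that change, and the kind of calculation that was asked for. It saw no length, no energy and no bond order. The reactant is `C/C=C(\O)C(=O)ON`, the product `C[C@@H](ON)C(O)=C=O`, and with labels the step reads `C/[CH:2]=[C:5](\O)[C:1](=[O:4])[O:8]N>>C[C@@H:2]([O:8]N)[C:5](O)=[C:1]=[O:4]`.

What do the drawings alone say? O8 carries an amino group and is bonded to the acyl carbon C1 in the reactant. In the product it is bonded to C2, the carbon that bears the methyl group. C1-O8 breaks and C2-O8 forms. C5, which lies between C1 and C2, carries a hydroxyl group on both sides of the arrow. C5-C2 drops to a single bond, and C1-C5 rises to a double bond. The atoms O8, C1, C5 and C2 close a ring of four at the transition state.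

How high did the forecaster set the climb? It reasoned that the passage of a heteroatom across a frame of three carbons in one motion should be electronically disfavoured. The forecaster thought that the hydroxyl group on C5 would help a little at C1. It also thought that the amino group would make O8 a reasonable leaving group. From these considerations a figure for the barrier was guessed.

Where did it put the transition state? The forecaster argued that giving up the conjugated ester for a cumulated product should leave the product above the reactant. It concluded that the transition state would therefore be late. The new bond was expected to be the shorter of the two at that point, and the old bond was expected to be stretched beyond it.

Now to the optimised saddle point, and to its geometry before anything else. It is a proper saddle point with a single imaginary frequency of 532i cm-1. For the new bond the structure shows a C2-O8 distance of 1.94 Å at the transition state, on the way to a C2-O8 distance of 1.43 Å at the product end of the path. On this length, the blind forecast of 1.88 Å for C2-O8 at the transition state is 0.06 Å shorter than the calculated value and counts as a hit.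

The old bond comes next. It starts from a C1-O8 distance of 1.35 Å at the reactant end of the path and reaches a C1-O8 distance of 1.68 Å at the transition state. The forecast of 1.98 Å for C1-O8 is 0.30 Å longer than the calculated value. Side by side, C2-O8 at the transition state, 1.94 Å, is longer than C1-O8, 1.68 Å. The forecast that the new bond would be the shorter of the two does not hold.

How do the two bonds share the motion through the saddle point? In the vibration that carries the molecule across, C2-O8 makes up 63% of the stretching of the two forming and breaking bonds in the imaginary mode, and C1-O8 makes up 37% of the stretching of the two forming and breaking bonds in the imaginary mode. As for the whole course, the path runs in one stage, and along the path C1-O8 and C2-O8 change together.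

How far has the bonding changed at that point? A word on the measure is needed: the bond orders are of Wiberg's kind, in the IAO basis and the charges are IAO charges, at B3LYP-D3(BJ)/def2-SVP. By that measure C2-O8 has covered 46% of the way to its product bond order at the transition state, and C1-O8 has covered 48% of the way to its product bond order. The frame of the ring has a bond order of 1.16 for C5-C2 and a bond order of 1.40 for C1-C5. The calculation also assigns a synchronicity of 0.98 at the transition state. Concerning the place of the saddle point on the path, the blind forecast that the transition state would be late does not hold: this is a central transition state.

What about the charges on the atoms that exchange O8? The calculation finds C2 with a charge of -0.16 e at the reactant end of the path and C2 with a charge of 0.10 e at the transition state. The acyl carbon appears as C1 with a charge of 0.49 e at the reactant end of the path and C1 with a charge of 0.38 e at the transition state.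

The energies remain, and they need a convention: barriers are counted from the minimum at the reactant end of the path; unless something else is named they are given in electronic energy, in the gas phase, at ωB97M-V/def2-TZVP//B3LYP-D3(BJ)/def2-SVP. The two ends of the path are separated by a reaction energy of 30.5 kcal/mol in electronic energy between the minima at the two ends of the path at ωB97M-V/def2-TZVP//B3LYP-D3(BJ)/def2-SVP in the gas phase. The passage over the ring of four atoms has a barrier in electronic energy above the minimum at the reactant end of the path at ωB97M-V/def2-TZVP//B3LYP-D3(BJ)/def2-SVP in the gas phase that comes to 67.5 kcal/mol. Against that number, the blind forecast of 44.0 kcal/mol for the barrier in electronic energy above the minimum at the reactant end of the path at ωB97M-V/def2-TZVP//B3LYP-D3(BJ)/def2-SVP in the gas phase lies 23.5 kcal/mol under the calculated value.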